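`Fc1c(F)c(F)c([N:2]=[N+:8]=[N-:5])c(F)c1F.C[C:7](C)=[CH2:9]`

Two bonds have to be made: N2-C9 and N5-C7. No bond breaks outright as drawn. That is my list, and I hold on to it while I read the partners.

The azide is `Fc1c(F)c(F)c([N:2]=[N+:8]=[N-:5])c(F)c1F`. Its chain runs N2, N8, N5. N2 is bonded to a six-membered carbon ring that carries five fluorine atoms. N8 stands in the middle and bears the formal positive charge. N5 is the terminal nitrogen and bears the formal negative charge.

The alkene is `C[C:7](C)=[CH2:9]`. C9 is the methylene end. C7 is the other end of the double bond and carries two methyl groups.

Now I pair the ends. N2, the nitrogen with the fluorinated ring on it, goes to the methylene end C9. N5, the terminal nitrogen, goes to C7, the carbon with the two methyl groups. I write that down and read the product, `C[C:7]1(C)[N:5]=[N:8][N:2](c2c(F)c(F)c(F)c(F)c2F)[CH2:9]1`. Its new ring runs C7, N5, N8, N2, C9 and back to C7. That makes five atoms. C7 has four neighbours there: two methyl groups, N5 and C9. N2 has three: the fluorinated ring, N8 and C9. The product carries no formal charges.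

Next, the bonds already present. N2-N8 drops to a single bond. C9-C7 drops to a single bond. N5-N8 is drawn as a double bond on both sides.

That settles the atoms. Three questions stay open, and I take them in turn. Where on the path does the transition state lie? How high is the barrier? How many stages does the path have?

I need my conventions in place now. What follows is electronic energy at B3LYP-D3(BJ)/def2-SVP in the gas phase wherever nothing else is named, with each barrier counted from the complex of the two partners. The bond orders are of Wiberg's kind, in the IAO basis and the charges are IAO charges.

I begin at the reactant end and look at the gaps N2-C9 and N5-C7. Here, at 1% of the stretch of the path in which the bonds change the electronic energy at B3LYP-D3(BJ)/def2-SVP in the gas phase is 13.4 kcal/mol above the complex of the two partners, with N2-C9 at 2.52 Å (bond order 0.05), N5-C7 at 2.64 Å (0.05).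

My next stop is the top of the climb. Where does it lie? The transition state comes at 43% of the stretch of the path in which the bonds change. I place that against the bonds. Judged by how far the bond changes have come, the transition state is early.

Now the height of that saddle point. It carries a barrier in electronic energy above the complex of the two partners at B3LYP-D3(BJ)/def2-SVP in the gas phase that comes to 21.7 kcal/mol. Beside it stands a barrier in electronic energy above the complex of the two partners at ωB97M-V/def2-TZVP//B3LYP-D3(BJ)/def2-SVP in the gas phase that comes to 25.5 kcal/mol.

I move on to the product side of the saddle point and look at the same two gaps again. There, at 76% of the stretch of the path in which the bonds change the electronic energy at B3LYP-D3(BJ)/def2-SVP in the gas phase is 10.3 kcal/mol above the complex of the two partners, with N2-C9 at 1.86 Å (bond order 0.69), N5-C7 at 1.76 Å (0.75).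

One question is left, the number of stages. How many does this path have? In the calculation, the path has a single stage.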